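Look at `C=[C:9]([N:3](C)C)[CH:8](N)[C:2]#N` with me, and begin where the forecaster began. The forecaster pictured the dimethylamino nitrogen letting go of the alkene carbon and reaching over to the cyano carbon in one motion. The atoms N3, C9, C8 and C2 are joined in a chain as drawn, so linking the two ends closes a ring of four atoms. The forecaster reasoned that such a small cyclic array would be costly to reach.

What did the forecaster think would soften that cost? It reasoned that the dimethylamino nitrogen should act as a good nucleophile toward an electrophilic cyano carbon. The new bond could then begin before the old ones had stretched. The forecaster thought that the primary amino group on C8 would steady positive charge there as the cyano carbon departs. To the forecaster, that polarisation should take the climb down to something that was not prohibitive. As for geometry, the forecaster expected the new bond from nitrogen to the cyano carbon to be still long at the top. The old bond from nitrogen to C9 should, in the forecaster's view, be stretched but not yet gone. The forecaster judged that making and breaking would be about equally advanced, so that the top should lie in the middle of the path.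

Now the whole change, read off the drawings: `C=[C:9]([N:3](C)C)[CH:8](N)[C:2]#N>>C=[C:9]=[CH:8]N.C[N:3](C)[C:2]#N`. N3-C2 forms, while C8-C2 breaks and N3-C9 breaks. The fragments are `C=C=CN` and `CN(C)C#N`.

How long is the new bond at the top? The optimised saddle point has N3-C2 at 1.48 Å at the transition state, and the forecast of 2.05 Å for N3-C2 is 0.57 Å longer than the calculated value. For scale, the same contact ends as N3-C2 at 1.33 Å at the product end of the path.

And the bond that nitrogen leaves? It starts as N3-C9 at 1.40 Å at the reactant end of the path. The saddle point shows N3-C9 at 2.11 Å at the transition state. The forecast of 1.85 Å for N3-C9 is 0.26 Å shorter than the calculated value. The remaining bond of the set is C8-C2 at 1.73 Å.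

What does the motion over the top look like? The structure has a single imaginary frequency of 481i cm-1. In that mode, of the stretching of the three forming and breaking bonds in the imaginary mode, N3-C9 makes up 51%, and of the stretching of the three forming and breaking bonds in the imaginary mode, N3-C2 makes up 6%.

Next you want the height. A word on conventions: the level is ωB97M-V/def2-TZVP//B3LYP-D3(BJ)/def2-SVP in the gas phase and the energies are given in electronic energy, unless something else is named; a barrier is counted from the minimum at the reactant end of the path. In the calculation the step has a barrier in electronic energy above the minimum at the reactant end of the path at ωB97M-V/def2-TZVP//B3LYP-D3(BJ)/def2-SVP in the gas phase that comes to 91.8 kcal/mol. On the height, then, the blind forecast of 36.0 kcal/mol for the barrier in electronic energy above the minimum at the reactant end of the path at ωB97M-V/def2-TZVP//B3LYP-D3(BJ)/def2-SVP in the gas phase lies 55.8 kcal/mol under the calculated value.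

Where on the path does the top sit? To answer that you need a measure: by bond order is meant the Wiberg bond order in the IAO basis, by charge the IAO charge, at B3LYP-D3(BJ)/def2-SVP. Bond by bond, N3-C2 has covered 72% of the way to its product bond order at the transition state, and N3-C9 has covered 67% of the way to its product bond order. Then, C8-C2 has covered 38% of the way to its product bond order. Over the set, the three forming and breaking bonds have made 59% of their change in bond order on average. As to position, the blind forecast that the transition state would be central holds: the transition state is central.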